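Each of the two saturated ring carbons in this step's starting material carries a hydroxyl group, and the double bond of the ring lies right next to both of them: `O[C@H:7]1[CH:2]=[CH:3][C@@H:1]1O>>O/[CH:7]=[CH:2]/[CH:3]=[CH:1]/O`.

The steps of its class are taken from two public data sets and computed anew: those in which the same pattern of bonds between the same elements forms, breaks and changes in order.

The starting material is a cyclobutene with those two hydroxyl groups and no other group on the ring. Going round the ring, the atoms are C7, C2, C3 and C1, all carbon, and C1 is bonded back to C7. C2 and C3 are the alkene carbons, and each bears one hydrogen. C7 and C1 are the saturated carbons; each bears one hydrogen and one hydroxyl group, and the drawing fixes the configuration at both. The molecule is neutral, and it reacts alone: product and reactant hold the same atoms, so nothing joins and nothing leaves. Each oxygen stays on its carbon, and no hydrogen changes place.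

The bond that breaks is C7-C1, the single bond between the two carbons with oxygen on them, and the ring opens there. C7-C2 rises to a double bond, and C1-C3 rises to a double bond. C2-C3, the double bond of the starting material, drops to a single bond. No new bond joins atoms that were apart. At the saddle point the reacting atoms C7, C2, C3 and C1 form a ring of four atoms.

The product is an open chain of four carbons with two double bonds, and C7 and C1 are its two ends. Each end now bears its hydroxyl group and one hydrogen on a double-bonded carbon, and the drawing puts each hydroxyl group trans to the rest of the chain across its double bond.

The geometries come from B3LYP-D3(BJ)/def2-SVP; the barriers, electronic energies in the gas phase, count from the minimum at the reactant end of the path.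

20.9 kcal/mol at M06-2X/def2-TZVP, 21.5 kcal/mol at ωB97M-V/def2-TZVP: this step's barrier moves by +0.6 kcal/mol between the two.

The class's own record, 40 steps computed alike: a median move of +0.7 kcal/mol, eight of ten from 0.0 kcal/mol to +1.0 kcal/mol: this step lies inside that span.

Add the class's median to a barrier at M06-2X/def2-TZVP: in eight of ten or more of these steps the sum lay within 0.7 kcal/mol of the barrier at ωB97M-V/def2-TZVP; on a next step of the class allow for as much.

On this step itself 20.9 kcal/mol with the median added gives 21.6 kcal/mol, 0.1 kcal/mol from the 21.5 kcal/mol at ωB97M-V/def2-TZVP: within that allowance; taken as it is, the barrier at M06-2X/def2-TZVP misses that at ωB97M-V/def2-TZVP by 0.6 kcal/mol; this step is itself among the 40 steps counted.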